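A sceptic starts from the drawings and from what they alone show: `C[C:10](O)=[O:9].O=[C:1](O)[OH:4]>>C[C:10](O)([O:9][C:1](=O)O)[OH:4]` is the first reaction, `C[c:11]1[o:5][c:3](=O)[nH][c:2]1N>>C[C:11](=[O:5])[C:2]1(N)N[C:3]1=O` the second.

Take the first reaction and ask what goes in. Two separate molecules do. One is acetic acid, `C[C:10](O)=[O:9]`: a methyl group on the carboxyl carbon C10, which also carries a hydroxyl group and the doubly bonded oxygen O9. The other is carbonic acid, `O=[C:1](O)[OH:4]`: the carbon C1 carries one doubly bonded oxygen and two hydroxyl groups, and one of these hydroxyl oxygens is O4. What comes out is a single molecule, `C[C:10](O)([O:9][C:1](=O)O)[OH:4]`. I check each change against the labels. C10-O4 forms, and with it the hydroxyl group of carbonic acid, hydrogen included, is now on the carbon of acetic acid. C1-O9 forms, and the carbonyl oxygen of acetic acid is tied to the carbon of carbonic acid. C1-O4 breaks, and the hydroxyl group leaves the carbon that held it. C10-O9 drops to a single bond. Two bonds form and one breaks. The four labelled atoms, C10, O9, C1 and O4, are joined one to the next, and at the saddle point the reacting atoms form a ring of four. In the product C10 has four single bonds: to the methyl group, to its old hydroxyl group, to the arriving O4 and to O9. What is there at the end and was absent at the start is a carbon with three singly bonded oxygen atoms, one of them carrying a carboxyl group. Drawings settle which bonds change; what the passage through the four-atom ring costs is for the calculation to say. The level is ωB97M-V/def2-TZVP on geometries from B3LYP-D3(BJ)/def2-SVP in the gas phase throughout; the first reaction's barriers are counted from the separated molecules, the second's from the minimum at the reactant end of the path. Zero-point and thermal terms come from a frequency calculation at B3LYP-D3(BJ)/def2-SVP, at 298.15 K. From electronic energy to free energy, the first reaction's barrier in kcal/mol reads 51.8 (electronic energy), 51.9 (zero-point energy added), 51.1 (enthalpy), 64.7 (free energy, harmonic, 1 atm), 62.7 (free energy, low modes after Grimme, 1 M).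

Now the second reaction, where one molecule goes in, `C[c:11]1[o:5][c:3](=O)[nH][c:2]1N`. It is a ring of five members, one of them an oxygen and one a nitrogen that bears a hydrogen. Going round: C11 carries a methyl group, next comes the ring oxygen O5, then C3 with a doubly bonded oxygen outside the ring, then the nitrogen with its hydrogen, then C2 with an amino group, and C2 is joined back to C11. The product, `C[C:11](=[O:5])[C:2]1(N)N[C:3]1=O`, is again one molecule, made of the same atoms joined otherwise. C3-C2 forms. C3-O5 breaks, and the five-membered ring is open at that place. C11-O5 rises to a double bond, and C2-C11 drops to a single bond. One bond forms and one breaks. C3, C2, C11 and O5 are the reacting atoms, and at the saddle point they form a ring of four. The ring nitrogen is bonded to both C3 and C2 at the start and at the end; with the new bond these three atoms make a ring of three members. C2 now has four single bonds: to the amino group, to the ring nitrogen, to C3 and to C11. C11, with its methyl group and the doubly bonded O5, is attached to C2 in the form of an acetyl group. What is new at the end is a three-membered ring with an amide inside it and a ketone beside it; what is gone is the five-membered ring. The second reaction's barrier in kcal/mol: electronic energy 63.5; with zero-point energy 60.3; enthalpy 60.7; free energy (harmonic, 1 atm) 59.4; free energy (low modes after Grimme, 1 M) 59.7. At 298.15 K a move of the standard state from 1 atm to 1 M takes 1.9 kcal/mol (RT ln 24.46) off a free-energy barrier where two molecules become one saddle point, as in the first reaction; where one species goes in, as in the second reaction, it changes nothing. Apart from the standard state, the last step moves the first reaction's barrier by about 0.0 and the second's by about +0.2 kcal/mol: the low modes' treatment after Grimme.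

Set the two drawings side by side. Alike: in each, four atoms change their bonding and close a ring of four at the saddle point; in each, a bond from a carbonyl carbon to a singly bonded oxygen breaks, and the carbon keeps its doubly bonded oxygen; in each, one molecule comes out. Unalike: the first reaction makes two carbon-oxygen bonds, the second one carbon-carbon bond; the first has no nitrogen and no ring in anything drawn, the second has two nitrogen atoms and a ring on either side of the arrow; the first ends without the carbonyl group of acetic acid, the second ends with a ketone that was absent at the start. The drawings differ in many places. Counting the molecules that go in and looking at the labelled atoms, two molecules go into the first reaction, one into the second reaction; in neither is a hydrogen among the atoms whose bonds form or break. Between the pair of acids and the one ring, in electronic energy the second reaction's barrier is the higher by 11.7 kcal/mol; in free energy (low modes after Grimme, 1 M) the first reaction's is, by 3.0 kcal/mol: the order has turned round. By the calculation, for acetic acid with carbonic acid, +13.6 kcal/mol is the first reaction's step from enthalpy to free energy (harmonic, 1 atm); the 346 reactions from two molecules, with no hydrogen among the atoms whose bonds form or break, whose changing bonds close a ring of four, have a median of +13.6, with the first tenth at +12.3 and the last at +14.9 kcal/mol: it lies between the two tenths. Turning to the ring that goes from five members to three, among the 2,894 reactions from one molecule, with no hydrogen among the atoms whose bonds form or break, whose changing bonds close a ring of four, the step from enthalpy to free energy (harmonic, 1 atm) has a median of +0.8 and its first and last tenth at -0.8 and +1.9 kcal/mol: the second reaction's, -1.3 kcal/mol, lies below the first. With the two acids set beside the one ring, going from enthalpy to free energy (harmonic, 1 atm) moves the first reaction's barrier by +13.6 and the second reaction's by -1.3 kcal/mol: the first reaction's step is the higher by 14.9 kcal/mol. Acetic acid and carbonic acid are two molecules at the start and one structure at the saddle point, where C10-O4 and C1-O9 are the bonds that form. Of the first reaction's step of +13.6 kcal/mol from enthalpy to free energy (harmonic, 1 atm), translation gives +10.8, rotation +5.4, the vibrations -2.6 kcal/mol. The amino-substituted ring is one molecule at the start and is still one structure at its saddle point. The second reaction's step from enthalpy to free energy (harmonic, 1 atm), -1.3 kcal/mol, by its parts: 0.0 from translation, 0.0 from rotation, -1.3 kcal/mol from vibrations. Side by side, translation and rotation, the motion of whole molecules, move the first reaction's barrier by +16.2 and the second reaction's by 0.0 kcal/mol: in the first reaction the vibrations give back a part of what the lost motion costs. For two acids against one ring, as in 100 of 100 pairs of this kind, the reaction from two molecules has the higher step from enthalpy to free energy. Where two molecules must meet, the saddle point has less freedom of motion than the separate molecules; the entropy lost, times the temperature, adds to the free-energy barrier.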